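Notes to self on the nitrogen shift in `C/[CH:5]=[CH:8]\[C:6](=[O:3])[N:2](C)N`, which ends as `C[CH:5]([CH:8]=[C:6]=[O:3])[N:2](C)N`.

What the drawings show. N2 sits on the carbonyl carbon C6 and carries a methyl group and an amino group. C6 is double-bonded to O3 and single-bonded to C8. C8 is double-bonded to C5, and C5 carries a methyl group. In the product N2 is attached to C5, and the C8, C6, O3 chain is drawn as a ketene unit. So N2-C5 forms and N2-C6 breaks. C8-C5 drops to a single bond, and C6-C8 rises to a double bond. The reacting atoms N2, C6, C8 and C5 make a ring of four atoms at the transition state.

What would one say from the structures alone? The forecaster reasoned that the amide starting material is strongly stabilised and that the ketene product is much poorer in stability. It therefore expected a step going up in energy, with a late transition state. The forecaster argued that a four-centre arrangement could not keep good overlap for both bonds to nitrogen at once. It reasoned that the lone pair on nitrogen would become free for attack only once its delocalisation into the carbonyl group was given up. On that argument the old bond to the carbonyl carbon should stretch ahead of the new one, which should appear only near the top. The forecaster still pictured a single transition state with no intermediate, so it expected one stage. It thought the substituents would help only slightly, so the barrier should be costly.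

Conventions, so I do not mix things up afterwards: energies are given in electronic energy at B3LYP-D3(BJ)/def2-SVP in the gas phase, unless something else is named, and a barrier is counted from the minimum at the reactant end of the path. Also, bond orders are Wiberg bond orders in the IAO basis.

Now walk the path. Start at the reactant end and look at how distant N2 still is from C5 and at what the amide bond looks like: 1% into the stretch of the path in which the bonds change, the electronic energy at B3LYP-D3(BJ)/def2-SVP in the gas phase stands at 15.3 kcal/mol above the minimum at the reactant end of the path; N2-C5 is 2.81 Å long (bond order 0.01), N2-C6 is 1.41 Å long (1.07).

Next thing to find is the top of the path. The calculation gives a barrier of 54.9 kcal/mol in electronic energy above the minimum at the reactant end of the path at B3LYP-D3(BJ)/def2-SVP in the gas phase. On the same geometries it gives a barrier of 57.0 kcal/mol in electronic energy above the minimum at the reactant end of the path at ωB97M-V/def2-TZVP//B3LYP-D3(BJ)/def2-SVP in the gas phase. On the height: the blind forecast of 48.0 kcal/mol for the barrier in electronic energy above the minimum at the reactant end of the path at B3LYP-D3(BJ)/def2-SVP in the gas phase came out 6.9 kcal/mol too low.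

Where along the bond changes does that top sit? The calculation says that the transition state lies at 43% of the stretch of the path in which the bonds change. On the position: the blind forecast that the transition state would be late does not hold: judged by how far the bond changes have come, the transition state is early.

How do the two bonds to nitrogen share out the path? For the new bond, N2-C5 is half changed at 44% of the stretch of the path in which the bonds change. For the old bond, N2-C6 is half changed at 59% of that stretch. On the sequence: the blind forecast that N2-C6 would change before N2-C5 along the path has the numbers leaning against it: they put N2-C5 ahead, though not by enough on every measure for a firm call. On the number of stages: the forecast that the path would run in one stage holds: along the path the bonds change in one stage.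

Finally go to the product end and check the same two distances, plus the energy at which the path leaves off: 100% into the stretch of the path in which the bonds change, the electronic energy at B3LYP-D3(BJ)/def2-SVP in the gas phase stands at 27.5 kcal/mol above the minimum at the reactant end of the path; N2-C5 is 1.50 Å long (bond order 0.94), N2-C6 is 2.37 Å long (0.09).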